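Which groups sit on the reacting atoms? The step as drawn is `COC(=O)[N-:1][N+:8](C)=[CH2:9].Br[C:3]#[CH:7]>>COC(=O)[N:1]1[N:8](C)[CH2:9][CH:7]=[C:3]1Br`. In the nitrogen-bearing partner, N1 carries a methoxycarbonyl group and a formal negative charge, and it is bonded to N8. N8 carries a methyl group and a formal positive charge, and a double bond joins it to C9. C9 is a methylene end with two hydrogens and no other substituent. In bromoacetylene, a triple bond joins C3 and C7. C3 carries the bromine, and C7 carries the one hydrogen.

Which atoms end up bonded to which? The product, `COC(=O)[N:1]1[C:3](Br)=[CH:7][CH2:9][N:8]1C`, holds a five-membered ring. Its ring atoms, in order, are N1, N8, C9, C7 and C3. The methylene end C9 is thus joined to the hydrogen-bearing carbon C7, and the nitrogen N1 with the methoxycarbonyl group is joined to the bromine-bearing carbon C3.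

Which bonds change in this step? Two bonds form: C9-C7 and N1-C3. C9-N8 drops to a single bond, and C7-C3 drops to a double bond, which is the one double bond of the ring.

What stays as it was? The bond between the two nitrogens stands in both the reactant and the product. The methoxycarbonyl group stays on N1, the methyl group on N8, the bromine on C3 and the hydrogen on C7. The formal charges on N1 and N8 are gone in the product, as drawn.

How high is the barrier of this step?

No structure was relaxed in a solvent: each number there rests on single points at the gas-phase geometries and is set against the gas phase; energies are electronic, at B3LYP-D3(BJ)/def2-SVP, the barrier counted from the complex of the two partners; 0.5 kcal/mol or less counts as about the same. The calculation gives a barrier of 10.9 kcal/mol in the gas phase.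

In acetonitrile the conductor-like model raises the barrier by 0.9 kcal/mol and SMD lowers it by 0.1 kcal/mol: the second counts as about the same as in the gas phase. In toluene the conductor-like model raises the barrier by 0.5 kcal/mol and SMD lowers it by 0.4 kcal/mol: both count as about the same as in the gas phase. In the conductor-like model the barrier comes out about the same in acetonitrile and in toluene: 0.4 kcal/mol apart.

The charges are IAO charges. The labelled atoms are the two nitrogens N1 and N8, the methylene carbon C9 and the two alkyne carbons C3 and C7; at them C9-C7 and N1-C3 form, C9-N8 drops to a single bond and C7-C3 drops to a double bond. Signs aside, the labelled atoms bear 0.13 e less charge at the transition state than at the reactant end of the path. In every 100 steps computed alike whose labelled atoms bear over 0.10 e less charge, signs aside, at the transition state, acetonitrile in the conductor-like model lowers the barrier in 31, raises it in 33 and leaves it about the same in 36: this step belongs to the 33 with the higher barrier; in SMD acetonitrile leaves this step's barrier about the same.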